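`[CuH:5]<-1(<-[CH2:2]=[CH:4]1[C@](CC[C@@H](Br)C(C)(Cl)C)(Cl)CBr)<-[C:1]1N(c2c(cc(cc2C)C)C)C=CN1c1c(C)cc(C)cc1C`

On copper Cu5 sit hydride H5, the alkene C2-C4 and the carbene carbon C1, as this copper hydride alkene complex shows: `[CuH:5]<-1(<-[CH2:2]=[CH:4]1[C@](CC[C@@H](Br)C(C)(Cl)C)(Cl)CBr)<-[C:1]1N(c2c(cc(cc2C)C)C)C=CN1c1c(C)cc(C)cc1C>>[Cu:5](<-[C:1]1N(C=CN1c1c(cc(C)cc1C)C)c1c(C)cc(cc1C)C)[C@@H:4]([C@@](CC[C@H](C(C)(Cl)C)Br)(CBr)Cl)[CH3:2]`. An arrow in the drawing marks a ligand atom that lends electrons to the metal, and neighbouring carbons with arrows are held side-on as one unit. The ligands on Cu5 at the start include a dimesityl imidazolylidene carbene. Carbon C1 stands between the nitrogens of that ring, and each nitrogen carries an aryl group. In the alkene, C2 is the terminal carbon, and C4 carries the only substituent. That substituent begins at a fully substituted carbon bearing chlorine and a bromomethyl group, and from there a chain runs to a bromide and a tertiary chloride. What happens here is the shift of a hydride from copper to the end carbon of a bound alkene. In the drawing C2-H5 forms while Cu5-H5 and Cu5-C2 break. The chain and its halogens appear unchanged in both forms, while C4 becomes a stereocentre whose configuration the drawing fixes. The origin of both energies and geometries is OrbMol v2, a neural network potential; OrbMol v2 imitates ωB97M-V/def2-TZVPD, and a small network taught at that level on similar steps corrected energies and geometries alike.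

The drawing leaves several matters open. Which carbon receives the hydrogen, and did the calculation make that choice? The direction of addition was fixed by the drawing and not chosen by the calculation, and the direction that puts Cu5 on C2 is not covered here. Which spin state does the complex hold? All three points were treated as singlets. Were the carbon-halogen groups of the chain tried as alternative reaction sites? No other reactive group of the molecule was tested. Does the account reach the steps that build this complex? This is a single step of the cycle, from a complex treated as formed.

The shape can now be followed along the step, beginning with the hydrogen in transit. Before the step Cu5-H5 is 1.56 Å, at the transition state 1.58 Å, and C2-H5 is 1.67 Å at the saddle point and 1.10 Å after the step. Cu5-C2 runs from 1.99 Å through 2.00 Å in the transition structure to 2.80 Å. The drawing of the final form puts C4 on Cu5 as an alkyl carbon and leaves C2 as a methyl group. C4-C2 is 1.39 Å before the step, 1.44 Å at the saddle and 1.54 Å after the step, while after the step Cu5-C4 comes to 1.96 Å. The carbene stays on the metal throughout the step. Cu5-C1 is 1.92 Å both at the saddle point and after the step.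

The energies finish the account. Barriers count from the first minimum, as gas-phase electronic energy. The step begins with a climb of 7.6 kcal/mol to the saddle point. One starting conformer stands behind the barrier. Counted from the start, the final form is 26.5 kcal/mol lower, and the final form faces a return barrier of 34.1 kcal/mol. Electronic energies hold no zero-point energy, and a hydrogen moves in this step.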